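Take this reaction, and look first at the groups that sit on its reacting atoms: `C[NH:6][C:9](=[O:1])[C:2](=O)C(=O)O>>[O+:1]#[C-:9].C[NH:6][C:2](=O)C(=O)O`. By its class are meant the steps of two public data sets, computed anew, that share its pattern of bonds formed, broken and changed in order between the same elements.

What do you see at the left-hand end? N6 carries a methyl group and one hydrogen, and it is bonded to C9, the carbon of an amide carbonyl with O1 as its oxygen. On its other side C9 is joined to C2, a ketone carbon with its own oxygen, and C2 in turn bears a carboxylic acid group. So the reactant is a chain of three carbonyl carbons in a row, with the methylamino group at one end and the acid hydroxyl at the other. Which atoms take part? Four of them: N6, C2, C9 and O1. The methyl group, the acid group, the hydrogen on N6 and the oxygen on C2 are drawn the same on both sides.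

What has to happen to get from left to right? Two bonds break and one forms, and C9 leaves the chain with O1 on it. N6-C9 breaks, C2-C9 breaks, and N6-C2 is the new bond. The double bond C9-O1 of the reactant is a triple bond in the small product, carbon monoxide, with a formal negative charge on C9 and a formal positive charge on O1. And the other product? There N6 sits on C2, which is now the carbon of an amide carbonyl next to the acid group. At the saddle point three of the four labelled atoms form a ring, and a bond that changes lies outside it: the three are N6, C2 and C9, and the bond outside is C9-O1.

The geometries come from B3LYP-D3(BJ)/def2-SVP; the barriers, electronic energies in the gas phase, count from the minimum at the reactant end of the path. The barrier of this step: 56.4 kcal/mol at M06-2X/def2-TZVP; 56.6 kcal/mol at ωB97M-V/def2-TZVP; the move, +0.2 kcal/mol. Among the 58 steps of its class computed alike the median move is +0.1 kcal/mol; between -0.9 kcal/mol and +0.8 kcal/mol lie eight of ten: this step lies inside that span. Between M06-2X/def2-TZVP and ωB97M-V/def2-TZVP the class's median move is small, +0.1 kcal/mol: on a next step of this class computed alike it is the allowance that counts: 1.0 kcal/mol around the barrier at M06-2X/def2-TZVP with the median added, as in eight of ten or more of these steps. This step's own sum, 56.5 kcal/mol, misses its barrier at ωB97M-V/def2-TZVP by 0.1 kcal/mol: within the allowance; without the median added the miss is 0.2 kcal/mol; this step is itself among the 58 steps counted.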